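Let me begin with what the forecaster had in front of it. It saw the structures, the bonds that change, the level, the medium and the question. It saw no number of the calculation. I start from the same drawing: `C1[NH+:8]([C@@](OCC(F)(F)F)([O-:1])[C@H]2SC(=NN2C(CCS)=O)C)CCC1.c1c[c:7](=[O:4])[nH:3]cc1>>FC(CO[C@]([OH:1])([C@H]1SC(=NN1C(=O)CCS)C)[N:8]1CCCC1)(F)F.[OH:4][c:7]1cccc[n:3]1`

The change drawn is a proton relay by way of 2-pyridone which converts a zwitterionic tetrahedral adduct into the neutral one.

I read the drawing. In the substrate, O1 carries the negative charge. N8 carries the positive charge and holds H8. In the pyridone, N3 holds H3, and O4 is the carbonyl oxygen on C7. In the products, the former H3 sits on O1 and the former H8 sits on O4. Two bonds form: O1-H3 and H8-O4. Two bonds break: N8-H8 and N3-H3. That much is fixed.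

Now the forecaster's reasoning, as I retell it. The forecaster judged the charge separation in the substrate to be poorly stabilised. It reasoned that removing that separation would give a large driving force. It argued that this force would outweigh the cost of the tautomer change in the pyridone. The forecaster expected a small electronic barrier. It assumed that zero-point loss of the two stretching modes would lower that barrier further. It judged that tightening of the ring would add little.

Next, the shape of the saddle point. The forecaster reasoned that O1 would pull H3 first because O1 would be the strongest base present. N3-H3 should then be strongly stretched and perhaps nearly broken. N8-H8 should be only moderately elongated. The forecaster reasoned that the ammonium proton would move late. It pictured a transition state near the beginning of that transfer.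

Those are the claims. I turn to the calculation.

A neural network potential named OrbMol v2 gave structures and energies.

The zero is the starting minimum, in gas-phase free energy (low modes treated after Grimme, 1 atm and 298 K); at the reactant end the molecules form a single complex.

I take the height of the step. This step has a barrier that comes to 1.7 kcal/mol. The blind guess of 3.0 kcal/mol for the barrier lies 1.3 kcal/mol over the calculated value. The start is one located arrangement of the partners, in one conformer, which need not be the lowest.

I move to the geometry, one bond at a time. I begin with the new bond on O1. The optimised structures have O1-H3 measuring 1.16 Å in the transition state and O1-H3 measuring 0.99 Å at the product end. I go on to the new bond on O4. Here I find H8-O4 at 1.50 Å in the transition state and H8-O4 measuring 1.01 Å at the path's end. H8-O4 at the saddle point, 1.50 Å, is longer than O1-H3, 1.16 Å.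

I want bond orders too. GFN2-xTB gave the Wiberg bond orders. For the two new bonds I read O1-H3 with a bond order of 0.49 in the transition state and H8-O4 with a bond order of 0.19. For the two bonds that break I read N8-H8 with a bond order of 0.70 and N3-H3 with a bond order of 0.37. The pyridone's carbon-oxygen bond appears as well, with O4-C7 with a bond order of 1.38.

Two lengths remain, and I take the ammonium side now. The optimised structures have N8-H8 measuring 1.04 Å at the reactant end and N8-H8 measuring 1.09 Å at the transition state. The guess of 1.22 Å for N8-H8 is 0.13 Å longer than the calculated value.

The pyridone side comes last. Here I find an N3-H3 separation of 1.05 Å at the reactant end and N3-H3 measuring 1.35 Å at the transition state. The forecast of 1.45 Å for N3-H3 is 0.10 Å longer than the calculated value. The potential stands in for ωB97M-V with def2-TZVPD. A correction fitted to DFT on related steps lowered the energy of the saddle point by three tenths of a kcal/mol.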